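`CC[C@H:9](COC)[C:8](=O)[N:1]=[N+:6]=[N-:3]>>CC[C@H:9](COC)[N:1]=[C:8]=O.[N:6]#[N:3]`

`CC[C@@H:9](C(C)C)[C:8](=O)[N:1]=[N+:6]=[N-:3]>>CC[C@@H:9](C(C)C)[N:1]=[C:8]=O.[N:6]#[N:3]`

As drawn, from left to right, either reaction is a Curtius rearrangement.

Same in both: an acyl azide whose carbonyl carbon C8 is bonded to C9 and to N1, the end of the azide chain N1, N6, N3. C9 is a stereocentre carrying a hydrogen, an ethyl group and the one group that differs. The bond changes are the same too: C9-N1 forms, C9-C8 breaks and N1-N6 breaks. C8-N1 rises to a double bond, and the carbonyl oxygen stays on C8. N6-N3 is drawn double in the reactant and triple in the product.

Now the difference. The methoxymethyl member has a methoxymethyl group on C9, and the isopropyl member has an isopropyl group there. The changed group therefore sits directly on a reacting atom, the one where the bond to N1 forms and the bond to C8 breaks. Its own atoms stand in none of the bond changes. In the methoxymethyl member, the group's ether oxygen is one carbon away from C9.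

Each reaction gives two products: an isocyanate, with N1 bonded to C9 and to C8, and dinitrogen, made of N6 and N3.

Two barriers that lie 1.0 kcal/mol or less apart count as too close to call; no structure is optimised anew for the other kind of energy: geometries and harmonic frequencies are those of B3LYP-D3(BJ)/def2-SVP; either member's barrier starts from the reactant at its lowest located minimum; the barriers are told at B3LYP-D3(BJ)/def2-SVP, in the gas phase, all of them; the zero-point-corrected energy is the electronic energy plus the zero-point energy of the harmonic vibrations.

In electronic energy, the methoxymethyl member has a barrier of 34.7 kcal/mol and the isopropyl member one of 33.8 kcal/mol: the two lie 0.9 kcal/mol apart, too close to call.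

In the zero-point-corrected energy one finds a barrier of 31.8 kcal/mol for the methoxymethyl member and of 30.7 kcal/mol for the isopropyl member; between the two lies a gap of 1.1 kcal/mol, the isopropyl member being the lower.

The methoxymethyl member's barrier moves by -2.9 kcal/mol from electronic energy to the zero-point-corrected energy, the isopropyl member's by -3.1 kcal/mol; the gap, the isopropyl member's barrier less the methoxymethyl member's, goes from -0.9 kcal/mol to -1.1 kcal/mol: a move of 0.2 kcal/mol.

Among 297 counted pairs that 203 reactions of the class form, a barrier's move has a median size of 3.0 kcal/mol, a gap's move one of 0.1 kcal/mol, and eight of ten gaps move by no more than 0.2 kcal/mol; among the 146 pairs with a called gap in electronic energy the order is the same in the zero-point-corrected energy for 141, the other way round for none and too close to call for 5; the count holds this pair too.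

With a further pair of the class in view, the gap in electronic energy carries over to the zero-point-corrected energy as it is, within 0.2 kcal/mol in eight cases of ten; against a gap's 0.1 kcal/mol, a barrier's own median move is 3.0 kcal/mol: twice as much or more; the 0.2 kcal/mol comes from the spread of the gaps' moves and holds nothing of the error of the harmonic treatment.

This pair's own move of the gap, 0.2 kcal/mol, lies within the 0.2 kcal/mol of eight in ten; the order of the two is too close to call in electronic energy and called in the zero-point-corrected energy, with the isopropyl member the lower.

How often such an estimate holds was counted on some computed cases of the class; for further cases it may hold less often.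

On the same geometries the more reliable ωB97M-V/def2-TZVP gives electronic barriers of 27.5 kcal/mol for the methoxymethyl member and 25.5 kcal/mol for the isopropyl member. By those values the isopropyl member has the lower barrier.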